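Take a look at the groups around the reacting atoms in `Br[C:4](=[CH2:9])[CH:8]=[O:3].C1[CH:6]=[CH:2]1>>Br[C:4]1=[CH:8][O:3][C@@H:2]2C[C@@H:6]2[CH2:9]1`. On the left you have `[CH2:9]=[C:4](Br)[CH:8]=[O:3]`: C4 carries a bromine and a methylene end, C9, and C4 is joined to C8, the aldehyde carbon, with its oxygen O3. Beside it stands `[CH:2]1=[CH:6]C1`, cyclopropene: C6 and C2 are the two doubly bonded carbons, each with one hydrogen, and a methylene group links them in the three-membered ring. The step drawn here, read from left to right, is a hetero-Diels-Alder reaction of a heterodiene with an alkene. Which bonds change? C9-C6 forms and O3-C2 forms. C4-C8 rises to a double bond, while C9-C4 drops to a single bond, C8-O3 drops to a single bond and C6-C2 drops to a single bond. What do you get? A six-membered ring with one oxygen in it, sharing C6 and C2 with the three-membered ring; C2 now bears O3 and C6 bears C9. In this class two molecules meet at the saddle point; its barriers here are measured from the separated molecules, at B3LYP-D3(BJ)/def2-SVP, on that level's own geometries and harmonic frequencies, each gas ideal at 1 atm, 298.15 K. The transition state computed for this step is the exo one; the endo one lies lower in energy. To reach a free energy of activation the electronic barrier is corrected for zero-point energy, for thermal enthalpy and, through minus the temperature times its change, for entropy. +13.6 kcal/mol: that is the correction of this step, whose barrier is 8.0 kcal/mol in electronic energy and 21.6 kcal/mol in free energy. +12.9 kcal/mol is the entropy term by itself: where two molecules moved and turned freely, one unit does so at the saddle point, and the rest has become vibration. 153 steps counted for the class: a median correction of +14.6 kcal/mol, four in five between +13.8 kcal/mol and +15.5 kcal/mol; this step's correction lies under that range. To estimate a further step of this class, add 14.6 kcal/mol to its electronic barrier and expect to be within 0.9 kcal/mol, as for at least four in five counted steps. Applied here the rule yields 22.6 kcal/mol, the calculation 21.6 kcal/mol; that leaves 1.0 kcal/mol, which is outside the margin.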